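I start with the ring of five atoms in which the bonds change, and I read it off the reaction: `[CH:6]#[N+:1][NH-:9].CC[C:7](C(C)(C)C)=[O:3]>>CC[C@@:7]1(C(C)(C)C)[NH:9][N:1]=[CH:6][O:3]1`. Going round, the ring runs C6, O3, C7, N9, N1 and back to C6. C6-O3 forms. N9-C7 forms. That makes two new bonds. O3-C7 drops to a single bond, and N1-C6 drops from a triple to a double bond. C7 bears an ethyl group and a tert-butyl group, and in the product it is a ring carbon with four single bonds. N9 keeps its hydrogen. C6 keeps its hydrogen too. The formal charges on N1 and N9 are gone in the product.

As drawn, from left to right, this step is a 1,3-dipolar cycloaddition of a nitrile imine to a carbonyl group.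

Now I write down what is open. How high is the barrier of this step? Which number do I mean by that word? How far does the number move when I change the kind of energy? Where does the step end?

I fix the convention here: the level is ωB97M-V/def2-TZVP//B3LYP-D3(BJ)/def2-SVP in the gas phase, the energies are given in electronic energy and a barrier is counted from the separated molecules, unless something else is named.

Bare electronic energy comes first. The calculation gives a 7.8 kcal/mol barrier at ωB97M-V/def2-TZVP//B3LYP-D3(BJ)/def2-SVP in the gas phase, in electronic energy, above the separated molecules.

I include the zero-point energy and write down a 9.3 kcal/mol barrier at ωB97M-V/def2-TZVP//B3LYP-D3(BJ)/def2-SVP in the gas phase, in electronic energy with zero-point energy, above the separated molecules. I check the shift as well. Going from electronic energy to electronic energy with zero-point energy at B3LYP-D3(BJ)/def2-SVP in the gas phase raises the barrier, counted from the separated molecules, by 1.5 kcal/mol.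

Enthalpy is the next kind. The step has an 8.5 kcal/mol barrier at ωB97M-V/def2-TZVP//B3LYP-D3(BJ)/def2-SVP in the gas phase, in enthalpy, above the separated molecules. Going from electronic energy to enthalpy at B3LYP-D3(BJ)/def2-SVP in the gas phase moves the barrier, counted from the separated molecules, by 0.7 kcal/mol: the two values count as about the same.

Now free energy. Taken for activation, this is the difference between the saddle point and the starting molecules at a given temperature, the quantity a rate constant depends on. For this step I get a 21.9 kcal/mol barrier at ωB97M-V/def2-TZVP//B3LYP-D3(BJ)/def2-SVP in the gas phase, in free energy (harmonic, 1 atm), above the separated molecules. Going from electronic energy to free energy (harmonic, 1 atm) at B3LYP-D3(BJ)/def2-SVP in the gas phase raises the barrier, counted from the separated molecules, by 14.1 kcal/mol.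

The low modes get their own treatment next. That version stands at a 21.9 kcal/mol barrier at ωB97M-V/def2-TZVP//B3LYP-D3(BJ)/def2-SVP in the gas phase, in free energy (low modes after Grimme, 1 atm), above the separated molecules.

The standard state is the last thing I change. With the harmonic treatment I arrive at a 20.0 kcal/mol barrier at ωB97M-V/def2-TZVP//B3LYP-D3(BJ)/def2-SVP in the gas phase, in free energy (harmonic, 1 M), above the separated molecules. With the low modes treated separately I arrive at a 20.0 kcal/mol barrier at ωB97M-V/def2-TZVP//B3LYP-D3(BJ)/def2-SVP in the gas phase, in free energy (low modes after Grimme, 1 M), above the separated molecules. Going from electronic energy to free energy (low modes after Grimme, 1 M) at B3LYP-D3(BJ)/def2-SVP in the gas phase raises the barrier, counted from the separated molecules, by 12.2 kcal/mol.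

That leaves the end of the path, the closed ring. The step ends with a -48.6 kcal/mol reaction energy at ωB97M-V/def2-TZVP//B3LYP-D3(BJ)/def2-SVP in the gas phase, in electronic energy, between the minima at the two ends of the path. I also have a -40.2 kcal/mol reaction energy at B3LYP-D3(BJ)/def2-SVP in the gas phase, in electronic energy, between the minima at the two ends of the path.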